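In `C[n:9]1[n:6][n:5][c:1](-c2ncco2)[n:2]1>>C[N-:9][N+:2]#[C:1]c1ncco1.[N:6]#[N:5]` the bonds to be broken are C1-N5 and N9-N6, and every bond that remains joins atoms already joined in the reactant. As drawn, from left to right, this step is a loss of dinitrogen from a 2,5-disubstituted tetrazole to a nitrile imine.

The reactant, `C[n:9]1[n:6][n:5][c:1](-c2ncco2)[n:2]1`, is a five-membered ring of four nitrogen atoms and one carbon atom. Going round it from the nitrogen that bears the methyl group, the atoms run N9, N6, N5, C1, N2 and back to N9. Two substituents sit on this ring. The methyl group stands on N9, and C1 bears an oxazole ring, attached through the oxazole carbon that lies between its oxygen and its nitrogen. That oxygen and that nitrogen are therefore each two bonds away from C1. The atoms N6, N5 and N2 bear no group and have only their ring bonds.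

Along the ring, the atoms N6 and N5 stand between the two bonds to be broken on one side, and the atom N2 stands between them on the other. Cutting them divides the ring into two units: a pair, N6 and N5, and a chain of three atoms, C1, N2 and N9. Each of the two bonds has one end on a substituted atom and one end on a bare nitrogen: C1 and N5 in C1-N5, N9 and N6 in N9-N6.

The pair departs as dinitrogen, `[N:6]#[N:5]`, drawn with a triple bond between N6 and N5. The chain stays in `C[N-:9][N+:2]#[C:1]c1ncco1`, which is drawn with a triple bond between C1 and N2 and a single bond between N2 and N9. The formal charges of this product are drawn as plus on N2 and minus on N9, and the molecule is neutral overall. The methyl group remains on N9 and the oxazole ring remains on C1, so the two substituents now stand at the two ends of the open chain. One molecule thus gives two.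

At B3LYP-D3(BJ)/def2-SVP in the gas phase: electronic energies, counted from the minimum at the reactant end of the path; a bond's progress is the share made of its change in Wiberg bond order between the path's two ends. The step has a barrier of 43.5 kcal/mol and a reaction energy of +21.8 kcal/mol. At the saddle point C1-N5 measures 1.80 Å (bond order 0.52) and N9-N6 measures 2.19 Å (bond order 0.31). The 328 steps of its class, computed alike, have a median of 68% for how far the two breaking bonds have come at the saddle point, and eight of ten lie between 67% and 71%; here it is 69% on the mean: this step lies inside that span. These steps split at their median reaction energy, +20.2 kcal/mol: the less uphill half has its saddle points at a median of 68%, the other half at 68%: within a point of each other: in this class the two halves do not part; this step is of the more uphill half. Beside two other classes computed alike, from the most downhill on, each with its median reaction energy and the median of how far the bonds have come at its saddle points: a 1,3-dipolar cycloaddition of a nitrile imine to an alkene, 292 steps: -56.1 kcal/mol, 23%; a ring closure of an alpha-diazoimine to a 1,2,3-triazole, 88 steps: -20.4 kcal/mol, 20%; this step's class, 328 steps: +20.2 kcal/mol, 68%. On a next step of this step's class allow for 3 points to either side of the class's median: eight of ten or more of its steps lie within that.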